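In `O=C/[CH:4]=[CH:1]/c1ccco1` the alkene carbon C1 carries a furan ring and its neighbour C4 carries a formyl group, so the two ends of the double bond bear different groups. In `[CH2:8]=[S+:9][O-:6]` a methylene end, C8, is doubly bonded to the sulfur S9, which bears a formal positive charge and is joined to O6, which bears a formal negative charge. The reaction as drawn is `[CH2:8]=[S+:9][O-:6].O=C/[CH:4]=[CH:1]/c1ccco1>>O=C[C@H:4]1[O:6][S:9][CH2:8][C@@H:1]1c1ccco1`. The step drawn here, read from left to right, is a 1,3-dipolar cycloaddition of a sulfine (a thiocarbonyl oxide) to an alkene. Two bonds form, C8-C1 and O6-C4, and they close a five-membered ring of C1, C4, O6, S9 and C8 in `O=C[C@H:4]1[O:6][S:9][CH2:8][C@@H:1]1c1ccco1`, which keeps the formyl group on C4 and the furan ring on C1. C1-C4 drops to a single bond, and so does C8-S9.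

The saddle point joining the two sides and the minima on both sides were optimised at B3LYP-D3(BJ)/def2-SVP in the gas phase. At this saddle point the reacting atoms form a ring of five atoms; it is exo, with the formyl group as the reference group on the alkene, and s-cis at the carbonyl group on C4. Every other level in this account is a single point on these geometries. How high is the barrier at each level? How far does each change of level move it? What does the dispersion term contribute? Throughout, energies are given in electronic energy at B3LYP-D3(BJ)/def2-SVP in the gas phase, unless something else is named, and a barrier is counted from the separated molecules.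

As for the dispersion term, at B3LYP-D3(BJ)/def2-SVP, in electronic energy, the D3(BJ) dispersion term lowers the barrier, counted from the separated molecules, by 9.1 kcal/mol. Turning to the basis set, in electronic energy in the gas phase, the change from B3LYP-D3(BJ)/def2-SVP to B3LYP-D3(BJ)/6-31G(d)//B3LYP-D3(BJ)/def2-SVP moves the barrier, counted from the separated molecules, by 0.6 kcal/mol, which counts as about the same. Where the basis set and the dispersion term are both changed, in electronic energy in the gas phase, the change from B3LYP-D3(BJ)/def2-SVP to B3LYP/6-31G(d)//B3LYP-D3(BJ)/def2-SVP raises the barrier, counted from the separated molecules, by 9.7 kcal/mol. Two further levels keep the basis set of the geometry's own level and use another functional. For the first of them, in electronic energy in the gas phase, the change from B3LYP-D3(BJ)/def2-SVP to PBE0-D3(BJ)/def2-SVP//B3LYP-D3(BJ)/def2-SVP lowers the barrier, counted from the separated molecules, by 1.2 kcal/mol. For the second, in electronic energy in the gas phase, the change from B3LYP-D3(BJ)/def2-SVP to ωB97X-D/def2-SVP//B3LYP-D3(BJ)/def2-SVP raises the barrier, counted from the separated molecules, by 3.7 kcal/mol.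

The barriers themselves come in the same order of levels. The calculation opens with an 8.8 kcal/mol barrier in electronic energy above the separated molecules at B3LYP-D3(BJ)/def2-SVP in the gas phase. Next comes a 17.9 kcal/mol barrier in electronic energy above the separated molecules at B3LYP/def2-SVP//B3LYP-D3(BJ)/def2-SVP in the gas phase. The series continues with a 9.4 kcal/mol barrier in electronic energy above the separated molecules at B3LYP-D3(BJ)/6-31G(d)//B3LYP-D3(BJ)/def2-SVP in the gas phase. Then stands an 18.5 kcal/mol barrier in electronic energy above the separated molecules at B3LYP/6-31G(d)//B3LYP-D3(BJ)/def2-SVP in the gas phase. The saddle point next shows a 7.7 kcal/mol barrier in electronic energy above the separated molecules at PBE0-D3(BJ)/def2-SVP//B3LYP-D3(BJ)/def2-SVP in the gas phase. The series closes with a 12.5 kcal/mol barrier in electronic energy above the separated molecules at ωB97X-D/def2-SVP//B3LYP-D3(BJ)/def2-SVP in the gas phase.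

Now the other end of the path, the product against the starting molecules. In the same order of levels, the step comes out with a reaction energy of -35.2 kcal/mol in electronic energy between the separate, relaxed molecules of the two sides at B3LYP-D3(BJ)/def2-SVP in the gas phase. Next comes a reaction energy of -26.9 kcal/mol in electronic energy between the separate, relaxed molecules of the two sides at B3LYP/def2-SVP//B3LYP-D3(BJ)/def2-SVP in the gas phase. The series continues with a reaction energy of -34.0 kcal/mol in electronic energy between the separate, relaxed molecules of the two sides at B3LYP-D3(BJ)/6-31G(d)//B3LYP-D3(BJ)/def2-SVP in the gas phase. Then stands a reaction energy of -25.8 kcal/mol in electronic energy between the separate, relaxed molecules of the two sides at B3LYP/6-31G(d)//B3LYP-D3(BJ)/def2-SVP in the gas phase. The step next shows a reaction energy of -42.8 kcal/mol in electronic energy between the separate, relaxed molecules of the two sides at PBE0-D3(BJ)/def2-SVP//B3LYP-D3(BJ)/def2-SVP in the gas phase. The series closes with a reaction energy of -42.5 kcal/mol in electronic energy between the separate, relaxed molecules of the two sides at ωB97X-D/def2-SVP//B3LYP-D3(BJ)/def2-SVP in the gas phase. Outside that comparison, ωB97M-V/def2-TZVP, which benchmarks usually find more accurate, gives this step a barrier of 19.8 kcal/mol and a reaction energy of -29.0 kcal/mol on the same geometries.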